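`C[C:7](=[CH2:2])[CH2:5][C:8](C)(C)[CH:4](C)N`

An amino group, a methyl group and the hydrogen H4 sit on C4, two methyl groups sit on the neighbouring C8, and C8 is bonded through the methylene carbon C5 to C7, which carries a methyl group and a double bond to the terminal methylene carbon C2: `C[C:7](=[CH2:2])[CH2:5][C:8](C)(C)[CH:4](C)N>>C[C:7]([CH3:2])=[CH2:5].C[C:4](N)=[C:8](C)C`. Sorted by what happens to the bonds, this step stands with steps that start from one molecule, from two public data sets, recomputed at one level, in which likewise a carbon-hydrogen bond forms, a carbon-carbon bond breaks, a carbon-hydrogen bond breaks, two carbon-carbon single bonds become double bonds and a carbon-carbon double bond becomes a single bond. The class takes in which changing bonds share an atom and leaves out all else in a structure; in size the members go up to 10 non-hydrogen atoms. The reactant is a primary amine and an alkene in one open chain of six carbons: C4 is the amine carbon, C2 and C7 are the alkene carbons, and C5 and C8 link the two functions. C8 is a quaternary carbon, bonded to C4, C5 and two methyl groups. H4 is the one hydrogen on C4. At the saddle point the reacting atoms H4, C2, C7, C5, C8 and C4 form a ring of six atoms. C8-C5 breaks, which parts the chain into two molecules. C4-H4 breaks and C2-H4 forms. C2-C7 drops to a single bond, and C2 now bears three hydrogens as a methyl group of methylpropene, `[CH2:5]=[C:7](C)[CH3:2]`, in which C7-C5 rises to a double bond and C5 is the terminal methylene carbon. In the second product, the enamine `C[C:8](C)=[C:4](C)N`, C4-C8 rises to a double bond, with the amino and methyl groups on C4 and two methyl groups on C8. Both barriers count from the minimum at the reactant end of the path, at B3LYP-D3(BJ)/def2-SVP, with geometries and harmonic frequencies of that level, as an ideal gas at 298.15 K and 1 atm; in this class one molecule passes through the saddle point. A free energy of activation holds more than the electronic barrier: the changes in zero-point energy and thermal enthalpy, and the entropy change times minus the temperature. -5.4 kcal/mol: that is the correction of this step, whose barrier is 51.6 kcal/mol in electronic energy and 46.2 kcal/mol in free energy. Taken alone the entropy term amounts to -0.4 kcal/mol; with one molecule, translation is kept and rotation nearly so, and what changes is vibration. -3.9 kcal/mol is the median correction over 41 of the class's steps, and -5.4 kcal/mol to -2.7 kcal/mol holds four in five of them; the step told here lies at the lower end of that range. With 3.9 kcal/mol taken off, the electronic barrier met the barrier in free energy within 1.5 kcal/mol in at least four of five counted steps; the same serves for a further step of the class. Here: 51.6 kcal/mol less 3.9 kcal/mol leaves 47.7 kcal/mol, against 46.2 kcal/mol computed: 1.5 kcal/mol apart, inside the margin.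

How often such an estimate holds was counted on some computed cases of the class; for further cases it may hold less often.

This step's electronic barrier is better taken from ωB97M-V/def2-TZVP, which on the same geometries gives 59.8 kcal/mol.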